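Student: If a paper quotes a barrier for this rearrangement, how much does that number depend on the level it was taken at?

Tutor: Let us begin with the molecule itself, `N/[CH:4]=[CH:5]\C[C:7](=O)[NH2:3]`. C4 and C5 are the two carbons of a double bond. C4 carries an amino group and a hydrogen; C5 carries a hydrogen and a methylene group. That methylene leads on to C7, the carbonyl carbon of a primary amide, and N3 is the nitrogen of that amide.

Now look at the product, `N[CH:4]([C@H:5]1C[C:7]1=O)[NH2:3]`. The amide nitrogen has left the carbonyl carbon: C7-N3 breaks. It ends up on the carbon that already held an amino group: N3-C4 forms, and C4 now bears two amino groups. The carbonyl carbon is joined to the other alkene carbon: C7-C5 forms. C5, the methylene carbon and C7 are then linked in a three-membered ring with the carbonyl oxygen still on C7. C4-C5 drops to a single bond. At the saddle point the four reacting atoms, C4, C5, C7 and N3, form a ring of four atoms.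

That is the step as the drawings give it. What is open is the height of the climb, and how far the answer moves when the same structures are evaluated at another level. To speak of energies we need a convention: the level is B3LYP-D3(BJ)/def2-SVP in the gas phase and the energies are given in electronic energy, unless something else is named; a barrier is counted from the minimum at the reactant end of the path.

For the climb itself the calculation gives a barrier of 75.5 kcal/mol in electronic energy above the minimum at the reactant end of the path at B3LYP-D3(BJ)/def2-SVP in the gas phase. How high above the starting amide does the cyclopropanone product lie? Here the calculation gives a reaction energy of 46.5 kcal/mol in electronic energy between the minima at the two ends of the path at B3LYP-D3(BJ)/def2-SVP in the gas phase.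

What does the dispersion term contribute? With that term left out, the calculation gives a barrier of 75.9 kcal/mol in electronic energy above the minimum at the reactant end of the path at B3LYP/def2-SVP//B3LYP-D3(BJ)/def2-SVP in the gas phase. As for the difference, at B3LYP-D3(BJ)/def2-SVP, in electronic energy, the D3(BJ) dispersion term moves the barrier, counted from the minimum at the reactant end of the path, by 0.4 kcal/mol, which counts as about the same. For the two ends of the path, the same change of level gives a reaction energy of 46.2 kcal/mol in electronic energy between the minima at the two ends of the path at B3LYP/def2-SVP//B3LYP-D3(BJ)/def2-SVP in the gas phase.

And what happens with another functional and basis set on these structures? There the calculation gives a barrier of 76.0 kcal/mol in electronic energy above the minimum at the reactant end of the path at ωB97M-V/def2-TZVP//B3LYP-D3(BJ)/def2-SVP in the gas phase, and for the two ends it gives a reaction energy of 42.8 kcal/mol in electronic energy between the minima at the two ends of the path at ωB97M-V/def2-TZVP//B3LYP-D3(BJ)/def2-SVP in the gas phase. To answer your question for this saddle point, in electronic energy in the gas phase, the change from B3LYP-D3(BJ)/def2-SVP to ωB97M-V/def2-TZVP//B3LYP-D3(BJ)/def2-SVP moves the barrier, counted from the minimum at the reactant end of the path, by 0.5 kcal/mol, which counts as about the same.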